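The question is this: what barrier does each of the four paths from `FC(F)(F)/[CH:2]=[CH:5]/[CH:9]=[CH2:6]` and `N#CCOC(=O)[CH:1]=[CH2:3]` have, and what sets their transition states apart?

The first molecule is a diene. It carries the trifluoromethyl group on C2, one of its two ends, and its other end, C6, is a methylene end with no group on it. Between these two ends stand C5 and C9. In the second molecule the ester group sits on C1 and C3 is a methylene end, while the alcohol part of the ester ends in a cyano group. The two ends of the diene have to meet the two atoms of this double bond, and there are two ways of pairing them.

In the ortho mode, written for the exo case as `FC(F)(F)/[CH:2]=[CH:5]/[CH:9]=[CH2:6].N#CCOC(=O)[CH:1]=[CH2:3]>>N#CCOC(=O)[C@@H:1]1[C@@H:2](C(F)(F)F)[CH:5]=[CH:9][CH2:6][CH2:3]1`, C6-C3 and C2-C1 form, and the two groups stand on neighbouring ring atoms. In the meta mode, written for the exo case as `FC(F)(F)/[CH:2]=[CH:5]/[CH:9]=[CH2:6].N#CCOC(=O)[CH:1]=[CH2:3]>>N#CCOC(=O)[C@H:1]1[CH2:6][CH:9]=[CH:5][C@H:2](C(F)(F)F)[CH2:3]1`, C6-C1 and C2-C3 form, and C3 stands between the two carbons that carry the groups. In either mode C9-C5 rises to a double bond, while C6-C9, C5-C2 and C3-C1 drop to single bonds. Either way the product ring has six atoms.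

Each mode goes by two names, exo and endo, and the four paths lead to four isomers: `N#CCOC(=O)[C@H]1CCC=C[C@@H]1C(F)(F)F` and `N#CCOC(=O)[C@H]1CCC=C[C@H]1C(F)(F)F` on the ortho side, `N#CCOC(=O)[C@H]1CC=C[C@H](C(F)(F)F)C1` and `N#CCOC(=O)[C@H]1CC=C[C@@H](C(F)(F)F)C1` on the meta side. In all four transition states the ester carbonyl group is s-cis to the reacting double bond beside it, and in each the reacting atoms form a ring of six atoms.

Three things are open. How far has each new bond come at each transition state? How high is each barrier? Where does each transition state stand on its path?

The bond orders are of Wiberg's kind, in the IAO basis and the charges are IAO charges, at B3LYP-D3(BJ)/def2-SVP. Take the exo ortho path with its bonds C6-C3 and C2-C1. C6-C3 has made 43% of its change in bond order at the transition state of the exo ortho path, and C2-C1 has made 26% of its change in bond order. For the heights of these saddle points, read every energy as electronic energy at ωB97M-V/def2-TZVP on geometries from B3LYP-D3(BJ)/def2-SVP in the gas phase unless the sentence names something else, and every barrier as measured from the separated molecules. In the calculation this path has a 16.9 kcal/mol barrier in electronic energy above the separated molecules at ωB97M-V/def2-TZVP//B3LYP-D3(BJ)/def2-SVP in the gas phase on the exo ortho path.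

The endo ortho path also makes C6-C3 and C2-C1. C6-C3 has made 44% of its change in bond order at the transition state of the endo ortho path, and C2-C1 has made 26% of its change in bond order. Its saddle point comes to a 15.4 kcal/mol barrier in electronic energy above the separated molecules at ωB97M-V/def2-TZVP//B3LYP-D3(BJ)/def2-SVP in the gas phase on the endo ortho path.

On the exo meta path the bonds to ask about are C6-C1 and C2-C3. C6-C1 has made 27% of its change in bond order at the transition state of the exo meta path, and C2-C3 has made 42% of its change in bond order. This path has a 16.0 kcal/mol barrier in electronic energy above the separated molecules at ωB97M-V/def2-TZVP//B3LYP-D3(BJ)/def2-SVP in the gas phase on the exo meta path.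

The endo meta path makes C6-C1 and C2-C3 as well. C6-C1 has made 27% of its change in bond order at the transition state of the endo meta path, and C2-C3 has made 43% of its change in bond order. Its saddle point comes to a 14.4 kcal/mol barrier in electronic energy above the separated molecules at ωB97M-V/def2-TZVP//B3LYP-D3(BJ)/def2-SVP in the gas phase on the endo meta path.

Now the four barriers side by side. Between them the calculation finds a range of 2.5 kcal/mol between the lowest and the highest value of the barrier in electronic energy above the separated molecules at ωB97M-V/def2-TZVP//B3LYP-D3(BJ)/def2-SVP in the gas phase in the series. For the two endo paths, the barrier in electronic energy above the separated molecules at ωB97M-V/def2-TZVP//B3LYP-D3(BJ)/def2-SVP in the gas phase of the endo ortho path and that of the endo meta path lie 1.0 kcal/mol apart, which counts as about the same. For that pair, the endo meta path and the endo ortho path lie too close to name a winner.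

Each exo path now goes beside the endo meta path. Going from the exo ortho path to the endo meta path lowers the barrier in electronic energy above the separated molecules at ωB97M-V/def2-TZVP//B3LYP-D3(BJ)/def2-SVP in the gas phase by 2.5 kcal/mol, from 16.9 kcal/mol to 14.4 kcal/mol. Going from the exo meta path to the endo meta path lowers the barrier in electronic energy above the separated molecules at ωB97M-V/def2-TZVP//B3LYP-D3(BJ)/def2-SVP in the gas phase by 1.6 kcal/mol, from 16.0 kcal/mol to 14.4 kcal/mol. Of the two exo paths, the barrier in electronic energy above the separated molecules at ωB97M-V/def2-TZVP//B3LYP-D3(BJ)/def2-SVP in the gas phase on the exo ortho path, 16.9 kcal/mol, and that on the exo meta path, 16.0 kcal/mol, are about the same.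

What of the transition states themselves? Where do they stand on their paths? The transition state is early in all four paths. Which new bond has come further on the endo paths? At the transition state of the endo ortho path, C2-C1 is less advanced than C6-C3. C2-C3 is further along than C6-C1 at the transition state of the endo meta path.

Next come the charges on C3 and C1, the two carbons of the double bond in the ester molecule. The exo ortho saddle point has a charge of -0.24 e on C3 at the transition state of the exo ortho path and a charge of -0.19 e on C1. The endo ortho saddle point has a charge of -0.24 e on C3 at the transition state of the endo ortho path and a charge of -0.19 e on C1. The exo meta saddle point has a charge of -0.23 e on C3 at the transition state of the exo meta path and a charge of -0.21 e on C1. The endo meta saddle point has a charge of -0.24 e on C3 at the transition state of the endo meta path and a charge of -0.20 e on C1.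

Now the reaction energies of the four products. In rising order of the reaction energy in electronic energy between the separate, relaxed molecules of the two sides at ωB97M-V/def2-TZVP//B3LYP-D3(BJ)/def2-SVP in the gas phase: the exo meta path, -48.7 kcal/mol, and the endo meta path, -48.3 kcal/mol, and the exo ortho path, -48.2 kcal/mol, about the same; the endo ortho path, -46.5 kcal/mol.

Finally, the two endo paths at the level of the geometries. The endo ortho path has a 7.1 kcal/mol barrier in electronic energy above the separated molecules at B3LYP-D3(BJ)/def2-SVP in the gas phase on the endo ortho path. The endo meta path has a 6.9 kcal/mol barrier in electronic energy above the separated molecules at B3LYP-D3(BJ)/def2-SVP in the gas phase on the endo meta path.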